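`CCC(=O)C[N:6](C)C.C[CH2:5][Cl:1]`

This case has two reactants, and the drawn structures name the atoms involved. The nitrogen N6 of `CCC(=O)C[N:6](C)C` carries two methyl groups and one methylene group, and that methylene is joined to a ketone carbonyl carbon, whose other side bears an ethyl group. This methylene is the one link between N6 and the ketone. N6 has no hydrogen on it and no formal charge. The carbon C5 of `C[CH2:5][Cl:1]` carries a methyl group, two hydrogens and the chlorine Cl1. C5 is the methylene carbon of an ethyl group, and that methyl group is its only carbon neighbour. The reaction as drawn is `CCC(=O)C[N:6](C)C.C[CH2:5][Cl:1]>>CCC(=O)C[N+:6](C)(C)[CH2:5]C.[Cl-:1]`.

The step drawn here, read from left to right, is a Menshutkin reaction (an amine with an alkyl halide).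

Two bonds change in the drawing. N6-C5 forms, and C5-Cl1 breaks. On the product side N6 bears four carbon groups, namely its two methyl groups, the methylene toward the ketone and C5, and it has a formal positive charge, while Cl1 appears as a chloride anion. Two neutral reactants give one cation and one anion. The ketone carbonyl and the ethyl group beside it take no part in the drawn bond changes. What the drawing leaves open is how high the path climbs, where its transition state stands, and how far the bond changes have come there.

For all that follows, the level is B3LYP-D3(BJ)/ma-def2-SVP (with p functions on hydrogen) in a conductor-like polarizable continuum model of acetonitrile and the energies are given in electronic energy, unless something else is named; a barrier is counted from the complex of the two partners; the geometries were optimised in that medium too. Charges are IAO charges and bond orders are Wiberg bond orders in the IAO basis. The path has a single stage.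

The atoms to look at are N6, C5 and Cl1, the three that share the two changing bonds. In the calculation, at 2% of the stretch of the path in which the bonds change the electronic energy at B3LYP-D3(BJ)/ma-def2-SVP (with p functions on hydrogen) in a conductor-like polarizable continuum model of acetonitrile is 3.5 kcal/mol above the complex of the two partners, with N6-C5 at 2.69 Å (bond order 0.04), C5-Cl1 at 1.95 Å (0.86).

Where does the transition state lie? The transition state lies at 40% of the stretch of the path in which the bonds change. How far have the bond changes come there? Judged by how far the bond changes have come, the transition state is early. How high does the transition state stand? The calculation gives an 11.1 kcal/mol barrier in electronic energy above the complex of the two partners at B3LYP-D3(BJ)/ma-def2-SVP (with p functions on hydrogen) in a conductor-like polarizable continuum model of acetonitrile. Beside that figure stands a 17.8 kcal/mol barrier in electronic energy above the complex of the two partners at ωB97M-V/def2-TZVP//B3LYP-D3(BJ)/ma-def2-SVP (with p functions on hydrogen) in a conductor-like polarizable continuum model of acetonitrile.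

The stretch goes on, and C5 stays the atom to look at, now between N6 and Cl1. Then at 95% of the stretch of the path in which the bonds change the electronic energy at B3LYP-D3(BJ)/ma-def2-SVP (with p functions on hydrogen) in a conductor-like polarizable continuum model of acetonitrile is 8.9 kcal/mol below the complex of the two partners, with N6-C5 at 1.70 Å (bond order 0.81), C5-Cl1 at 2.85 Å (0.04).

At 95% of that stretch the path is not yet at its end: the energy there lies 16.0 kcal/mol above the minimum at the product end of the path. The computed step has a reaction energy in electronic energy between the minima at the two ends of the path at B3LYP-D3(BJ)/ma-def2-SVP (with p functions on hydrogen) in a conductor-like polarizable continuum model of acetonitrile that comes to -24.9 kcal/mol.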